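What can be read off the drawn structures before any number is asked for? The amino member is `N[CH:7](C[CH:6]=[O:9])[OH:1]`, the methylamino member `CN[CH:7](C[CH:6]=[O:9])[OH:1]`. In both, C7 carries H7, the hydroxyl oxygen O1 with H1, a nitrogen, and a methylene group that joins it to the aldehyde carbon C6, which is double-bonded to O9. Between reactant and product C7-H7 breaks and C6-H7 forms, O1-H1 breaks and O9-H1 forms; the reacting atoms make a ring of six atoms at the saddle point. The products are `NC(=O)CCO` and `CNC(=O)CCO`.

What is changed? One hydrogen on the nitrogen is replaced by a methyl group. The nitrogen is bonded to C7, an atom that gives up a bond, and the methyl group stands one atom beyond that.

What would one make of this without a calculation? The forecaster reasoned that C7 has to release H7 as a hydride, so anything that pushes electron density into C7 should help. It thought that a methyl group on nitrogen would strengthen the donation from the nitrogen lone pair into C7. The forecaster expected this to support the developing double bond to O1 and the release of H1. It judged that the methyl group would not get in the ring's way.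

What has to be fixed before an energy can be quoted? For everything below, the level is B3LYP-D3/TZVP in the gas phase and the energies are given in electronic energy, unless something else is named; a barrier is counted from the reactant as the data set optimised it on its own. The energies are the RGD1 data set's own, at B3LYP-D3/TZVP; the set assigned each saddle point to its reaction with a trained classifier and reports no path followed from any of them at a DFT level; bond orders and charges are ours, at B3LYP-D3(BJ)/def2-SVP on the data set's geometries.

How high is the barrier in each member? The calculation finds that the barrier in electronic energy at B3LYP-D3/TZVP in the gas phase (above the reactant as the data set optimised it on its own) of the methylamino member and that of the amino member lie 0.6 kcal/mol apart, which counts as about the same. On the two barriers side by side: the blind forecast that the methylamino member would have the lower barrier does not hold: the barrier in electronic energy at B3LYP-D3/TZVP in the gas phase (above the reactant as the data set optimised it on its own) for the amino member, 48.5 kcal/mol, and that for the methylamino member, 47.9 kcal/mol, are about the same.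

Which bonds deserve a look at the saddle point? A definition is needed here: by bond order is meant the Wiberg bond order in the IAO basis, by charge the IAO charge, at B3LYP-D3(BJ)/def2-SVP on the data set's geometries. The nitrogen stands on C7. The bond to ask about is C7-H7, set against the proton's two bonds. In the calculation, at the transition state of the amino member, C7-H7 is further along than O1-H1, and at the transition state of the methylamino member, C7-H7 is further along than O1-H1. On the proton alone: O1-H1 and O9-H1 are about equally far along at the transition state of the amino member, and at the transition state of the methylamino member, O1-H1 and O9-H1 are about equally far along.

Where does the saddle point stand between the two sides? By the calculation, the transition state is early in both members.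

Do distances and charges tell the members apart? The calculation finds that the two members are about the same in the C6-H7 distance, the O9-H1 distance, the C7-H7 distance, the O1-H1 distance, the charge on H7, the charge on C7, the charge on O1, the charge on H1, the charge on O9 and the charge on C6, all at the transition state.

And what energy separates the two sides of the step? The calculation gives a reaction energy of -20.1 kcal/mol in electronic energy at B3LYP-D3/TZVP in the gas phase (between the molecules of the two sides, each as the data set optimised it on its own) for the amino member. It gives a reaction energy of -20.2 kcal/mol in electronic energy at B3LYP-D3/TZVP in the gas phase (between the molecules of the two sides, each as the data set optimised it on its own) for the methylamino member. Set side by side, the reaction energy in electronic energy at B3LYP-D3/TZVP in the gas phase (between the molecules of the two sides, each as the data set optimised it on its own) for the amino member, -20.1 kcal/mol, and that for the methylamino member, -20.2 kcal/mol, are about the same.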